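`Fc1ccc([C:10]2=[C:7](Cl)[C:4](=[O:2])[C:9](=[O:6])[O:3]2)cc1>>[O+:6]#[C-:9].Fc1ccc([C:10](=[O:3])[C:7](Cl)=[C:4]=[O:2])cc1`

`COC(=O)O[C:10]1=[C:7](Cl)[C:4](=[O:2])[C:9](=[O:6])[O:3]1>>COC(=O)O[C:10]([C:7](Cl)=[C:4]=[O:2])=[O:3].[C-:9]#[O+:6]`

The two reactions drawn here belong to one class: read from left to right, each is a loss of carbon monoxide from a furan-2,3-dione to an alpha-oxoketene.

One change separates the two drawings: the group on C10, a 4-fluorophenyl ring in the 4-fluorophenyl member and a methoxycarbonyloxy group in the methoxycarbonyloxy member. In the 4-fluorophenyl member, a benzene ring carbon is bonded directly to C10, with fluorine at the para position of that ring. In the methoxycarbonyloxy member, an oxygen is bonded to C10, and that oxygen carries a carbonyl carbon with a methoxy group on it. The rest is shared. Each reactant is a five-membered ring of O3, C9, C4, C7 and C10. C9 carries the carbonyl oxygen O6, C4 carries the carbonyl oxygen O2, C7 carries chlorine, and C7-C10 is drawn as the ring's double bond. In both members, two bonds break: O3-C9 and C9-C4. C9 leaves with O6 as carbon monoxide, and C9-O6 rises to a triple bond. In the remaining fragment, O3-C10 rises to a double bond, C7-C10 drops to a single bond, and C4-C7 rises to a double bond. The changed group stays on C10, an atom that breaks neither of its ring bonds, and C10 is next to O3, the atom cut from C9. The second product is an open chain: C10 is now a carbonyl carbon with O3, and C7 carries chlorine and the ketene end, C4 with O2.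

A barrier means, for both members, the height above the reactant at its lowest located minimum; electronic energy and the level B3LYP-D3(BJ)/def2-SVP apply to every barrier here; no lower barrier is named where the two lie within 1.0 kcal/mol; the energies in both media rest on the geometries optimised in the gas phase.

In the gas phase one finds a barrier of 35.4 kcal/mol for the 4-fluorophenyl member and of 21.2 kcal/mol for the methoxycarbonyloxy member; the methoxycarbonyloxy member's is the lower by 14.2 kcal/mol.

The 4-fluorophenyl member comes to a barrier of 37.0 kcal/mol in a conductor-like polarizable continuum model of toluene, the methoxycarbonyloxy member to one of 22.1 kcal/mol; the methoxycarbonyloxy member's is the lower by 14.9 kcal/mol.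

Between the gas phase and the conductor-like model of toluene the two barriers move by +1.6 kcal/mol (the 4-fluorophenyl member) and +0.9 kcal/mol (the methoxycarbonyloxy member); the methoxycarbonyloxy member's barrier less the 4-fluorophenyl member's makes a gap of -14.2 kcal/mol before the change and of -14.9 kcal/mol after, a move of 0.7 kcal/mol.

Among 345 counted pairs that 238 reactions of the class form, a gap moves by 0.2 kcal/mol in the median where a barrier moves by 1.6 kcal/mol (sizes alone), and by 0.5 kcal/mol or less in eight pairs of ten; counted over the 196 pairs whose gap is called in the gas phase: the same order in the conductor-like model of toluene in 185, the other order in none, too close to call in 11; the count takes in this pair too.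

For a further pair of this class, what the gap is in the gas phase serves as the estimate in the conductor-like model of toluene, and eight of ten stay within 0.5 kcal/mol of that; a single barrier is another matter: its median move, 1.6 kcal/mol, is at least twice the gap's, 0.2 kcal/mol; how true the continuum model is lies outside these numbers.

Here the gap moves by 0.7 kcal/mol, which is beyond the allowance of 0.5 kcal/mol; the order of the two holds, with the methoxycarbonyloxy member the lower in the gas phase as in the conductor-like model of toluene.

How often such an estimate holds was counted on some computed cases of the class; for further cases it may hold less often.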